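What changes between the two sides of this step, and what does it say for a further step of its class?

Start with the groups at the reacting atoms, in the step as drawn: `C/[CH:9]=[CH:5]/[N-:3][N+:6]#[C:4]c1cc(F)cc(F)c1>>C[C@@H:9]1[CH:5]=[N:3][N:6]=[C:4]1c1cc(F)cc(F)c1`. As drawn, from left to right, this step is a 1,5-electrocyclisation of an N-vinyl nitrile imine. C4 carries a phenyl ring with two fluorines, both meta to the ring carbon joined to C4, and C9 carries a methyl group and one hydrogen. The reacting atoms of the reactant form an open chain: C9 is doubly bonded to C5, C5 bears one hydrogen and is joined to N3, N3 is joined to N6, and N6 is triply bonded to C4. N3 bears a formal negative charge and N6 a formal positive charge, and across the C5-C9 double bond the methyl group and N3 stand trans. The product has no formal charges and contains a five-membered ring of three carbons and two nitrogens. One new bond, C4-C9, joins the ends of the chain, and no bond breaks. C5-C9 drops to a single bond, N3-C5 rises to a double bond, and C4-N6, triple in the reactant, is a double bond in the product. C9 now bears hydrogen, the methyl group, C5 and C4, and it is a stereocentre with the configuration drawn.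

Reaction energies are differences between the reactant and the product, each at its lowest located minimum; all energies are electronic energies in the gas phase; the geometries come from B3LYP-D3(BJ)/def2-SVP and stay the same at both levels. For this step the calculation gives a reaction energy of -43.3 kcal/mol at M06-2X/def2-TZVP and of -50.1 kcal/mol at ωB97M-V/def2-TZVP; the shift is -6.8 kcal/mol. Over 153 counted steps of this class, the shift has a median of -5.8 kcal/mol, eight of ten from -6.6 kcal/mol to -5.1 kcal/mol; this step is among those counted and lies under that span. For a further step of this class, the class's rule gives that step's reaction energy at ωB97M-V/def2-TZVP as the one at M06-2X/def2-TZVP less 5.8 kcal/mol, give or take 0.8 kcal/mol, as far as that span reaches from the median; it is the shift's spread that the margin measures: how near either level comes to the true value is another matter. For this step the rule yields -43.3 kcal/mol less 5.8 kcal/mol, that is -49.1 kcal/mol; at ωB97M-V/def2-TZVP the calculation gives -50.1 kcal/mol, 1.0 kcal/mol away, outside the margin; if the 5.8 kcal/mol is left out, the gap comes to 6.8 kcal/mol.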